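Which bonds have to be made and which broken, and between which labelled atoms, in `[CH2:5]=[S+:2][O-:9].O=[N+]([O-])c1cccc([C:3]#[CH:7])c1>>O=[N+]([O-])c1cccc([C:3]2=[CH:7][O:9][S:2][CH2:5]2)c1`?

As drawn, from left to right, this step is a 1,3-dipolar cycloaddition of a sulfine (a thiocarbonyl oxide) to an alkyne.

Two bonds form: C5-C3 and O9-C7. Each joins an atom of one molecule to an atom of the other. C5-C3 links the carbon of the sulfine to the internal alkyne carbon, and O9-C7 links the sulfine oxygen to the terminal alkyne carbon.

What are the two molecules on the left? The sulfine `[CH2:5]=[S+:2][O-:9]` is a chain of three heavy atoms, C5, S2 and O9, with S2 in the middle; S2 bears a positive formal charge and O9 a negative one. The alkyne `C#Cc1cccc([N+](=O)[O-])c1` is a terminal alkyne on a benzene ring, with a nitro group meta to it.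

What becomes of the multiple bonds? C5-S2 drops to a single bond, and C3-C7 drops to a double bond.

What sits at the reacting atoms? C5 carries two hydrogens, C7 carries one hydrogen, and C3 carries the nitrophenyl ring.

What stands on the right? One neutral molecule, `O=[N+]([O-])c1cccc([C:3]2=[CH:7][O:9][S:2][CH2:5]2)c1`, holds a ring of five atoms: C3, C7, O9, S2 and C5. The formal charges of the sulfine are gone.

The class is one in which two molecules become one; both reaction energies are differences between the separate, relaxed molecules of the two sides, product side less reactant side; the level is B3LYP-D3(BJ)/def2-SVP in the gas phase, for geometries and harmonic frequencies too; 298.15 K, every species an ideal gas at 1 atm. This step has an electronic reaction energy of -66.6 kcal/mol; in free energy it stands at -49.2 kcal/mol: a correction of +17.4 kcal/mol. +13.4 kcal/mol is the entropy term by itself: two freely moving molecules have become one, which trades translation and rotation for vibration; zero-point energy and thermal enthalpy make up the other +4.0 kcal/mol of the correction. Over 22,021 computed steps of every class in which two molecules become one (up to 28 non-hydrogen atoms), +18.1 kcal/mol is the median correction, and from +16.1 kcal/mol to +19.7 kcal/mol lie four in five; for a step whose class is not counted, that gives: electronic reaction energy plus 18.1 kcal/mol, margin 2.0 kcal/mol. That margin comes from the classes counted, most of them cycloadditions, and does not hold for every class: many steps that join two molecules add only about 15 kcal/mol. Narrowed to this class (679 counted steps) the median correction is +17.8 kcal/mol and four in five fall between +16.3 kcal/mol and +19.2 kcal/mol; the step told here stands inside that range. To estimate the reaction energy in free energy of a further step of this class, add 17.8 kcal/mol to its electronic reaction energy and allow 1.5 kcal/mol (how far that range reaches from its median); the two margins come from how far the corrections scatter; the error of the level itself is in neither. Worked on this step, the rule by the count of molecules gives -48.5 kcal/mol; computed: -49.2 kcal/mol; 0.7 kcal/mol apart, inside the count's margin of 2.0 kcal/mol. The class's rule on this step: -66.6 kcal/mol plus 17.8 kcal/mol gives -48.8 kcal/mol, 0.4 kcal/mol from the computed -49.2 kcal/mol, inside the class's margin of 1.5 kcal/mol; the nearer estimate is the class's. The def2-SVP basis is too small for the bonds of oxidised sulfur. B3LYP-D3(BJ)/def2-SVP puts this step's electronic reaction energy too low: on the same geometries ωB97M-V/def2-TZVP gives -52.2 kcal/mol.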